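`O=[S:5]1(=O)[CH2:7][CH:1]=[C:8](c2ccc(Cl)cc2)[CH2:9]1`

C7-S5 and C9-S5 have to break, and those are the two bonds that go; no new bond forms between separate atoms. S5 takes its two oxygens with it and leaves as `O=[S:5]=O`. The ring drawn in `O=[S:5]1(=O)[CH2:7][CH:1]=[C:8](c2ccc(Cl)cc2)[CH2:9]1` has five atoms: S5, C7, C1, C8 and C9, with the para-chlorophenyl group on C8. In the carbon skeleton, C7-C1 rises to a double bond, C8-C9 rises to a double bond, and C1-C8 drops to a single bond. What remains is the diene `C=CC(=C)c1ccc(Cl)cc1`.

Note on the geometries: the saddle point and the minima on both sides were optimised at B3LYP-D3(BJ)/def2-SVP, in the gas phase. Open for me: how high is the barrier to losing S5 from this ring, what does the reaction energy come to, and how far do those numbers differ from level to level?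

Barriers are counted from the reactant at its lowest located minimum; unless something else is named they are given in electronic energy, in the gas phase, at B3LYP-D3(BJ)/def2-SVP. For this extrusion the calculation finds a 20.0 kcal/mol barrier in electronic energy above the reactant at its lowest located minimum at B3LYP-D3(BJ)/def2-SVP in the gas phase. The overall step has a 9.3 kcal/mol reaction energy in electronic energy between the separate, relaxed molecules of the two sides at B3LYP-D3(BJ)/def2-SVP in the gas phase.

Every other level here is a single point on those structures, with nothing reoptimised. First in line, the extrusion has a 28.1 kcal/mol barrier in electronic energy above the reactant at its lowest located minimum at M06-2X/6-311+G(d,p)//B3LYP-D3(BJ)/def2-SVP in the gas phase. The overall step comes to a 14.2 kcal/mol reaction energy in electronic energy between the separate, relaxed molecules of the two sides at M06-2X/6-311+G(d,p)//B3LYP-D3(BJ)/def2-SVP in the gas phase. As for the shift, in electronic energy in the gas phase, the change from B3LYP-D3(BJ)/def2-SVP to M06-2X/6-311+G(d,p)//B3LYP-D3(BJ)/def2-SVP raises the barrier, counted from the reactant at its lowest located minimum, by 8.0 kcal/mol.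

On to the next level. Here the saddle point stands at a 32.6 kcal/mol barrier in electronic energy above the reactant at its lowest located minimum at PBE0-D3(BJ)/def2-TZVP//B3LYP-D3(BJ)/def2-SVP in the gas phase. For the overall step I note a 27.0 kcal/mol reaction energy in electronic energy between the separate, relaxed molecules of the two sides at PBE0-D3(BJ)/def2-TZVP//B3LYP-D3(BJ)/def2-SVP in the gas phase. The shift again: in electronic energy in the gas phase, the change from B3LYP-D3(BJ)/def2-SVP to PBE0-D3(BJ)/def2-TZVP//B3LYP-D3(BJ)/def2-SVP raises the barrier, counted from the reactant at its lowest located minimum, by 12.6 kcal/mol.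

Two levels remain, and I keep the pair side by side. The first of the pair has a 34.0 kcal/mol barrier in electronic energy above the reactant at its lowest located minimum at ωB97X-D/def2-TZVP//B3LYP-D3(BJ)/def2-SVP in the gas phase. Its overall step has an 18.7 kcal/mol reaction energy in electronic energy between the separate, relaxed molecules of the two sides at ωB97X-D/def2-TZVP//B3LYP-D3(BJ)/def2-SVP in the gas phase. For its shift, in electronic energy in the gas phase, the change from B3LYP-D3(BJ)/def2-SVP to ωB97X-D/def2-TZVP//B3LYP-D3(BJ)/def2-SVP raises the barrier, counted from the reactant at its lowest located minimum, by 14.0 kcal/mol.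

The second of the pair gives the extrusion a 33.8 kcal/mol barrier in electronic energy above the reactant at its lowest located minimum at ωB97M-V/def2-TZVP//B3LYP-D3(BJ)/def2-SVP in the gas phase. Its overall step has an 18.4 kcal/mol reaction energy in electronic energy between the separate, relaxed molecules of the two sides at ωB97M-V/def2-TZVP//B3LYP-D3(BJ)/def2-SVP in the gas phase. Last shift for these notes: in electronic energy in the gas phase, the change from B3LYP-D3(BJ)/def2-SVP to ωB97M-V/def2-TZVP//B3LYP-D3(BJ)/def2-SVP raises the barrier, counted from the reactant at its lowest located minimum, by 13.8 kcal/mol.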